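Student: How much does the barrier of this step depend on the level of theory?

Tutor: Look at the drawing first: `COC/[C:8]([CH:11]=[CH2:9])=[CH:5]/[CH:10]=[CH:6]\[C:2](C)=[CH2:1]>>COC[C:8]1=[CH:11]/[CH2:9][CH2:1]\[C:2](C)=[CH:6]/[CH:10]=[CH:5]\1`. Both ends of the chain, C9 and C1, are methylene ends. A methyl group sits on C2, right next to C1, and a methoxymethyl group sits on C8, with C11 between C8 and C9.

C9-C1 forms, and this new bond joins the two ends of the chain. C9-C11 drops to a single bond and C11-C8 rises to a double bond. Further along, C8-C5 drops to a single bond, C5-C10 rises to a double bond, C10-C6 drops to a single bond, C6-C2 rises to a double bond and C2-C1 drops to a single bond. The product as drawn holds a ring of eight carbon atoms.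

The step drawn here, read from left to right, is an 8 pi electrocyclic ring closure of an octatetraene. The barrier is counted from the lowest conformer of the tetraene; the reactant end of the computed path is a coiled form of the chain that lies above that conformer, so a height counted from that end is smaller and is not the barrier of the reaction.

The saddle point and the minima on both sides were optimised at B3LYP-D3(BJ)/def2-SVP. The other two levels, ωB97X-D/def2-SVP and ωB97X-D/6-311+G(d,p), are single points on those geometries. So two questions are open. What does going from the geometry's own level to each of the others do to the barrier? And how high is the barrier at each level?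

One convention comes first: unless something else is named, barriers are counted from the reactant at its lowest located minimum and given in electronic energy, in the gas phase, at B3LYP-D3(BJ)/def2-SVP.

Begin with the level that keeps the basis set of the geometry. In electronic energy in the gas phase, the change from B3LYP-D3(BJ)/def2-SVP to ωB97X-D/def2-SVP//B3LYP-D3(BJ)/def2-SVP raises the barrier, counted from the reactant at its lowest located minimum, by 1.4 kcal/mol. Now take the same functional with another basis set. In electronic energy in the gas phase, the change from B3LYP-D3(BJ)/def2-SVP to ωB97X-D/6-311+G(d,p)//B3LYP-D3(BJ)/def2-SVP raises the barrier, counted from the reactant at its lowest located minimum, by 2.3 kcal/mol.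

Now the heights themselves, in the same order. The step starts with a barrier that comes to 11.4 kcal/mol in electronic energy above the reactant at its lowest located minimum at B3LYP-D3(BJ)/def2-SVP in the gas phase. Beside it stands a barrier that comes to 12.8 kcal/mol in electronic energy above the reactant at its lowest located minimum at ωB97X-D/def2-SVP//B3LYP-D3(BJ)/def2-SVP in the gas phase. The third figure is a barrier that comes to 13.7 kcal/mol in electronic energy above the reactant at its lowest located minimum at ωB97X-D/6-311+G(d,p)//B3LYP-D3(BJ)/def2-SVP in the gas phase.

What about the product end of the step? Here the calculation has a reaction energy of -14.8 kcal/mol in electronic energy between the reactant and the product, each at its lowest located minimum at B3LYP-D3(BJ)/def2-SVP in the gas phase. Beside it stands a reaction energy of -21.2 kcal/mol in electronic energy between the reactant and the product, each at its lowest located minimum at ωB97X-D/def2-SVP//B3LYP-D3(BJ)/def2-SVP in the gas phase. The third figure is a reaction energy of -18.6 kcal/mol in electronic energy between the reactant and the product, each at its lowest located minimum at ωB97X-D/6-311+G(d,p)//B3LYP-D3(BJ)/def2-SVP in the gas phase.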